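The acetyl member is `CC(=O)/[CH:4]=[CH:9]\[CH:6]=[CH:3]/[CH:8]=[CH2:2]>>CC(=O)[C@H:4]1[CH2:2][CH:8]=[CH:3][CH:6]=[CH:9]1`, and the fluoro member is `F/[CH:4]=[CH:9]\[CH:6]=[CH:3]/[CH:8]=[CH2:2]>>F[C@@H:4]1[CH2:2][CH:8]=[CH:3][CH:6]=[CH:9]1`. Taken from left to right as drawn, the one reaction is a 6 pi electrocyclic ring closure and so is the other.

Common to the acetyl member and the fluoro member is the carbon skeleton of the reacting atoms. The left-hand side of each is an open-chain triene, running C2, C8, C3, C6, C9, C4. The right-hand side of each is a six-membered ring with two double bonds. The right-hand side has a new bond that the left-hand side lacks: C2-C4 forms, joining the two chain ends and closing the ring. C8-C3 rises to a double bond, and C6-C9 rises to a double bond. The double bonds C2-C8, C3-C6 and C9-C4 are gone: each drops to a single bond. The one group that is changed is an acetyl group in the acetyl member and a fluoro group in the fluoro member. On the left-hand side it sits on C4, at the end of the chain; on the right-hand side it sits on C4, the ring carbon joined to C2 and C9. C4 is itself an atom whose bonds change.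

For both members the reaction energy is taken between the reactant and the product, each at its lowest located minimum, right-hand side less left-hand side; two reaction energies within 1.0 kcal/mol of each other are too close to call; otherwise the more negative one is named as the lower; the four reaction energies are electronic energies, computed for the gas phase; the same structures, those optimised at B3LYP-D3(BJ)/def2-SVP, are used at both levels. The reaction energies at M06-2X/def2-TZVP are -16.4 kcal/mol (the acetyl member) and -18.3 kcal/mol (the fluoro member); the fluoro member's reaction energy is the lower of the two, by 1.9 kcal/mol. For the reaction energy at ωB97M-V/def2-TZVP the calculation returns -18.4 kcal/mol for the acetyl member and -20.6 kcal/mol for the fluoro member: the fluoro member is lower in reaction energy by 2.2 kcal/mol. The difference, the fluoro member's reaction energy less the acetyl member's, is itself a reaction energy: that of a formal exchange, the fluoro member's reaction run forwards and the acetyl member's run backwards. Putting ωB97M-V/def2-TZVP in place of M06-2X/def2-TZVP shifts the acetyl member's reaction energy by -2.0 kcal/mol and the fluoro member's by -2.3 kcal/mol; that takes the difference from -1.9 kcal/mol to -2.2 kcal/mol: a change of 0.3 kcal/mol. In this class, where 108 pairs of 88 reactions are counted, this change of level shifts a reaction energy by 1.6 kcal/mol and the difference within a pair by 0.3 kcal/mol, median sizes; in eight pairs out of ten the difference changes by at most 0.5 kcal/mol; of 57 pairs with a lower member at M06-2X/def2-TZVP, that member is still the lower at ωB97M-V/def2-TZVP in 46, the other one in none, and the call is too close in 11; this pair was itself counted. Given a further pair from this class, take the difference at ωB97M-V/def2-TZVP to be its value at M06-2X/def2-TZVP: within 0.5 kcal/mol of that value eight times out of ten; in 46 of the 57 ranked pairs the lower member stays the same; single reaction energies are shifted at least twice as much, 1.6 kcal/mol against 0.3 kcal/mol in the median; agreement between the two settings is counted; the accuracy of either level is a separate matter. Held against that rule, this pair's difference changes by 0.3 kcal/mol, within the rule's 0.5 kcal/mol; and the fluoro member keeps the lower reaction energy from M06-2X/def2-TZVP to ωB97M-V/def2-TZVP.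

How often such an estimate holds was counted on some computed cases of the class; for further cases it may hold less often.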